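In `[H]/N=[C:5](/C)[O:8][C:4](N)=[CH2:3]>>[H]/N=[C:5](/C)[CH2:3][C:4](N)=[O:8]`, the imine carbon C5 carries a methyl group and is bonded to O8, and O8 is bonded to C4, which carries an amino group and stands next to the methylene end C3. A class here gathers steps in which the same bonds change; in this step a carbon-carbon bond forms, a carbon-oxygen bond breaks, a carbon-oxygen single bond becomes a double bond and a carbon-carbon double bond becomes a single bond; its fellow members are steps that start from one molecule, from a public data set, recomputed here. The class takes in which changing bonds share an atom and leaves out all else in a structure; in size the members go up to 10 non-hydrogen atoms.

The reactant is one open chain of seven non-hydrogen atoms, and O8 is the sole link between its two sides: on one side the imine carbon C5, whose nitrogen bears one hydrogen, on the other C4, joined by its double bond to C3. C3 bears two hydrogens and no other non-hydrogen atom. This terminal carbon is the one that bonds to C5: C5-C3 forms and C5-O8 breaks. C4-O8 rises to a double bond and C4-C3 drops to a single bond. Each of the four reacting atoms has a part in two of the four changes. At the saddle point the reacting atoms C3, C4, O8 and C5 form a ring of four atoms. The product is an isomer of the reactant, a primary amide: a new carbon chain runs from C5 through C3 to C4, C3 is a methylene between the imine carbon and the amide carbon, and O8 is a carbonyl oxygen on C4, bonded to no other atom.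

The two barriers told here count from the minimum at the reactant end of the path; in this class one molecule passes through the saddle point; all at B3LYP-D3(BJ)/def2-SVP, geometries and harmonic frequencies too, as an ideal gas at 298.15 K and 1 atm. A Gibbs free energy of activation adds to the electronic barrier the changes in zero-point energy, thermal enthalpy and, times minus the temperature, entropy. For this step the calculation gives 44.3 kcal/mol in electronic energy and 42.3 kcal/mol in free energy: its correction is -2.0 kcal/mol. In the 79 steps counted for this class the median correction is -1.8 kcal/mol, four in five from -3.5 kcal/mol to -0.3 kcal/mol; this step's correction lies inside that range. An estimate for a further step of the class: its electronic barrier with 1.8 kcal/mol taken off, give or take 1.7 kcal/mol; at least four counted steps in five bear that out. Tried on this step: 44.3 kcal/mol with 1.8 kcal/mol taken off comes to 42.5 kcal/mol; the calculation gives 42.3 kcal/mol: 0.2 kcal/mol off, inside the margin.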